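What the forecaster could see was the reaction as drawn: `COC(=O)[C:7](C(C)=O)=[N+:8]=[N-:5].C[C:3]#[C:1]CC#N>>COC(=O)[C@@:7]1(C(C)=O)[N:8]=[N:5][C:1](CC#N)=[C:3]1C`. It could also see which bonds change and at what level the calculation would run. What it could not see was any number from that calculation: no energy, no length, no charge.

As drawn, from left to right, this step is a 1,3-dipolar cycloaddition of a diazo compound to an alkyne.

Partner A is `COC(=O)[C:7](=[N+:8]=[N-:5])C(C)=O`, which bears N5, C7 and N8, and partner B is `C[C:3]#[C:1]CC#N`, which bears C1 and C3.

What can be read off the drawing alone? Partner A holds C7, N8 and N5 in a row, and C7 carries an ester group and a ketone group. Partner B offers the triple bond between C3 and C1, with a methyl group on C3 and a cyanomethyl group on C1. Two bonds form, C7-C3 and N5-C1, and they close a five-membered ring that runs C7, N8, N5, C1, C3. C7-N8 drops to a single bond. C3-C1, a triple bond in partner B, stands as a double bond in the ring. Both alkyne carbons end up as ring atoms, so the methyl group and the cyanomethyl group sit on neighbouring ring carbons. C7 ends as a ring carbon that keeps both of its carbonyl-bearing groups.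

What should the transition state look like from the structures alone? The forecaster reasoned that the ester and ketone groups would leave the dipole electron-poor at C7. It reasoned that the methyl group would make C3 the slightly richer alkyne carbon, which is probably mistaken, as a methyl group tends to enrich the far carbon, here C1. On the forecaster's premises, the main interaction should then be the filled alkyne orbital with the empty orbital of the dipole, and it should pair C7 with C3. The forecaster expected C7-C3 to be the more advanced bond, with N5-C1 lagging and considerably longer. The transition state should lie midway along the path, central between the two ends, with the forming bonds stretched relative to the product.

And what should the step cost? The forecaster thought that the stiff pi system of an alkyne would make it a poorer partner than an alkene. It also thought that the electron-poor dipole would lower that cost. From this balance it concluded on a figure for the barrier, counted from the complex of the two partners.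

Where do the two new bonds stand at the saddle point? In the calculation, the optimised structure has C7-C3 at 2.30 Å at the transition state. The forecast of 2.25 Å for C7-C3 is 0.05 Å shorter than the calculated value and counts as a hit. The finished ring has C7-C3 at 1.50 Å at the product end of the path.

The other new bond is N5-C1, and the same saddle point has N5-C1 at 2.10 Å at the transition state. The forecast of 2.50 Å for N5-C1 is 0.40 Å longer than the calculated value. The finished ring has N5-C1 at 1.42 Å at the product end of the path.

How far have the bonds come by then? The bond orders are of Wiberg's kind, in the IAO basis and the charges are IAO charges, at B3LYP-D3(BJ)/def2-SVP. The saddle point carries a C7-C3 bond order of 0.28 at the transition state and an N5-C1 bond order of 0.35. Among the bonds present in the reactants, the same structure has a C7-N8 bond order of 1.19, a C3-C1 bond order of 2.41 and an N8-N5 bond order of 2.29. C7-C3 stands at 28% of its change in bond order, and N5-C1 stands at 31% of its change in bond order. The two forming bonds have made 30% of their change in bond order on average. At the transition state, N5-C1 and C7-C3 are about equally far along, with a synchronicity of 0.94 at the transition state. The forecast that C7-C3 would lead, with N5-C1 lagging and considerably longer, does not hold. Along the path the bonds change in one stage. The blind forecast that the transition state would be central does not hold: the transition state is early.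

How high is the climb, and what lies beyond it? Unless something else is named, an energy here is an electronic energy at ωB97M-V/def2-TZVP on geometries from B3LYP-D3(BJ)/def2-SVP in the gas phase and a barrier is counted from the complex of the two partners. The whole step carries a reaction energy that comes to -34.6 kcal/mol between the minima at the two ends of the path, in electronic energy at ωB97M-V/def2-TZVP//B3LYP-D3(BJ)/def2-SVP in the gas phase. The computed climb comes out as a barrier of 32.2 kcal/mol above the complex of the two partners, in electronic energy at ωB97M-V/def2-TZVP//B3LYP-D3(BJ)/def2-SVP in the gas phase. The blind forecast of 21.0 kcal/mol for the barrier in electronic energy above the complex of the two partners at ωB97M-V/def2-TZVP//B3LYP-D3(BJ)/def2-SVP in the gas phase lies 11.2 kcal/mol under the calculated value.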